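I start with what the forecaster could see. It had the two structures, the list of bonds that change, the level and the medium. It had no energy, no length, no bond order from any calculation.

I look at the same drawing. The reactant is `CC(C)C[C:4]#[C:1][CH2:6][O:8][CH:2]=[CH2:9]`. A vinyl group hangs on O8 through C2, with C9 as its free end. O8 is tied to the methylene carbon C6, and C6 sits on C1 of the alkyne. The other alkyne carbon, C4, carries the isobutyl group. The product is `CC(C)C[C:4]([CH2:9][CH:2]=[O:8])=[C:1]=[CH2:6]`. I go through the changes one at a time. C9-C4 forms. O8-C6 breaks. C2-O8 rises to a double bond, and that gives the aldehyde. C6-C1 rises to a double bond, and that is one arm of the allene. C1-C4 drops from a triple to a double bond, and that is the other arm. C9-C2 drops to a single bond. I count the reacting atoms: C9, C2, O8, C6, C1, C4. They form a ring of six atoms at the transition state.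

Now the forecaster's reasoning. The forecaster reasoned that the shift would go through one cyclic transition state and that no charges would be generated. It thought the linear alkyne would have to bend toward C9, and that this bending should cost some energy. It expected the isobutyl group on C4 to lengthen the forming bond somewhat and to raise the barrier slightly. With no polar medium and no catalyst to help, the forecaster argued toward its value for the barrier. For the geometry, the forecaster pictured a forming bond that would still be long. It expected the breaking bond to be stretched from its usual single-bond length. The forecaster judged that the triple bond would be only partly turned into an allene, so it concluded that the transition state should be central.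

I commit to geometry before energy. What does the saddle point look like at the new carbon-carbon bond? The optimised structure has C9-C4 at 2.24 Å at the transition state, against C9-C4 at 1.52 Å at the product end of the path. On that distance, the blind forecast of 2.30 Å for C9-C4 at the transition state was 0.06 Å too long, which counts as a hit.

Next the carbon-oxygen bond of the ether. The path begins with O8-C6 at 1.42 Å at the reactant end of the path, and the saddle point shows O8-C6 at 1.84 Å at the transition state. The forecast of 1.93 Å for O8-C6 was 0.09 Å too long, which counts as a hit.

How far have the bonds come? I need a convention for that: by bond order is meant the Wiberg bond order in the IAO basis, by charge the IAO charge, at B3LYP-D3(BJ)/def2-SVP. The forming bond shows a C9-C4 bond order of 0.32 at the transition state, and the breaking one an O8-C6 bond order of 0.49. Around the rest of the ring I find a C2-O8 bond order of 1.37, a C6-C1 bond order of 1.39 and a C9-C2 bond order of 1.52. The alkyne keeps a C1-C4 bond order of 2.37. As a share of the whole change, the two forming and breaking bonds have made 40% of their change in bond order on average. As for the course of the path, the path has a single stage. Where the saddle point lies on it is the next question: the blind forecast that the transition state would be central holds: the saddle point is central.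

Now the energies. I fix the convention once: the level is ωB97M-V/def2-TZVP//B3LYP-D3(BJ)/def2-SVP in the gas phase and the energies are given in free energy (harmonic, 1 atm), unless something else is named; a barrier is counted from the reactant at its lowest located minimum. The two ends come before the climb. In the calculation the rearrangement has a reaction energy of -18.7 kcal/mol in free energy (harmonic, 1 atm) between the separate, relaxed molecules of the two sides at ωB97M-V/def2-TZVP//B3LYP-D3(BJ)/def2-SVP in the gas phase. Does the medium matter for the climb? For the polar case, going from the gas phase to the SMD (solvation model based on density) continuum model of acetonitrile at B3LYP-D3(BJ)/def2-SVP, in electronic energy, moves the barrier, counted from the reactant at its lowest located minimum, by 0.1 kcal/mol, which counts as about the same. For the other case, going from the gas phase to the SMD (solvation model based on density) continuum model of toluene at B3LYP-D3(BJ)/def2-SVP, in electronic energy, moves the barrier, counted from the reactant at its lowest located minimum, by 0.0 kcal/mol, which counts as about the same.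

That leaves the height itself. I take one other functional for contrast, which yields a 28.8 kcal/mol barrier in free energy (harmonic, 1 atm) above the reactant at its lowest located minimum at B3LYP-D3(BJ)/def2-SVP in the gas phase. The reference value for this step is a 33.3 kcal/mol barrier in free energy (harmonic, 1 atm) above the reactant at its lowest located minimum at ωB97M-V/def2-TZVP//B3LYP-D3(BJ)/def2-SVP in the gas phase. Against that number, the blind forecast of 31.5 kcal/mol for the barrier in free energy (harmonic, 1 atm) above the reactant at its lowest located minimum at ωB97M-V/def2-TZVP//B3LYP-D3(BJ)/def2-SVP in the gas phase was 1.8 kcal/mol too low, which counts as a hit.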